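The question is which bonds are made and broken in the step `C[S:5]C.Fc1c(F)c(F)c([C:3](=[O:6])[O:9][OH:2])c(F)c1F>>C[S:5](C)=[O:2].Fc1c(F)c(F)c([C:3]([OH:6])=[O:9])c(F)c1F`, and how high its barrier is.

S5-O2 forms, H2-O6 forms, O2-H2 breaks and O2-O9 breaks. Two bonds stay in place and change their drawn order: O9-C3 rises to a double bond and C3-O6 drops to a single bond. Each of these changes can be read off by following the atoms from one side of the arrow to the other.

Take the sulfide. S5 carries two methyl groups and has no other neighbour, and it keeps both groups in the product, where O2 is attached to it by a drawn double bond. The sulfide therefore takes up exactly one atom, O2, and no hydrogen.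

Now take the peroxy acid. Its six-membered ring has five carbons bearing fluorine, and the sixth is joined to C3. C3 holds O6 by a double bond and O9 by a single bond. O9 is joined to O2, and O2 bears H2. O2 is the terminal oxygen of this chain, so the oxygen that ends on S5 is the one that starts with H2.

In the product O2 has S5 as its sole neighbour. H2 ends on O6, and the chain from O2 to O6 runs through O9 and C3, so H2 passes between two oxygens of the same molecule. The two oxygens left on C3 exchange roles: O6 starts as the carbonyl oxygen and ends as the hydroxyl oxygen, while O9 starts as a peroxide oxygen and ends as the carbonyl oxygen. C3 keeps its three neighbours, namely the ring carbon, O6 and O9. No formal charge stands on any of the four species as drawn.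

Each number in a solvent rests on single points at the gas-phase geometries, in electronic energy at B3LYP-D3(BJ)/def2-SVP, and is set against the gas phase; the barrier is counted from the complex of the two partners; up to 0.5 kcal/mol counts as about the same. The calculation finds a barrier of 10.8 kcal/mol in the gas phase for this step. For acetonitrile, the conductor-like model lowers the barrier by 3.3 kcal/mol; SMD lowers it by 2.2 kcal/mol. For toluene, the conductor-like model lowers the barrier by 1.7 kcal/mol; SMD lowers it by 1.2 kcal/mol. Acetonitrile leaves the barrier 1.6 kcal/mol below where toluene leaves it, both in the conductor-like model. By charge is meant the IAO charge. The named atoms are S5 of the sulfide and C3, O6, O9, O2 and H2 of the peroxy acid, and at them S5-O2 forms, H2-O6 forms, O2-H2 breaks, O2-O9 breaks, O9-C3 rises to a double bond and C3-O6 drops to a single bond. At the transition state the named atoms bear 0.58 e more charge, signs aside, than at the reactant end of the path. Take 100 steps computed alike whose named atoms bear over 0.10 e more charge, signs aside, at the transition state: acetonitrile in the conductor-like model lowers the barrier in 62 of them, leaves it about the same in 21 and raises it in 17; this step is among the 62 with the lower barrier; in SMD acetonitrile lowers this step's barrier.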